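Start with what sits on the reacting atoms in `[CH:9]#[N+:6][NH-:1].C[C:3]#[C:8]c1ccccc1F>>C[c:3]1[cH:9][n:6][nH:1][c:8]1-c1ccccc1F`. On the alkyne, C3 carries a methyl group and C8 carries a benzene ring with a fluorine on the ring position next to its point of attachment. The other partner is a chain of three atoms. C9 has one hydrogen and is joined to N6 by a triple bond, N6 has a formal positive charge and no hydrogen, and N1 at the other end has one hydrogen and a formal negative charge. Two bonds form, C9-C3 and N1-C8. The product is a five-membered ring of C3, C9, N6, N1 and C8, with the methyl group and the fluorinated ring on neighbouring ring carbons. At the saddle point, the reacting atoms form a ring of five atoms.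

As drawn, from left to right, this step is a 1,3-dipolar cycloaddition of a nitrile imine to an alkyne.

The saddle point and the minima on both sides were optimised at B3LYP-D3(BJ)/def2-SVP. The other two levels, M06-2X/6-31G(d) and PBE0-D3(BJ)/def2-TZVP, are single points on those structures. A paper quotes a barrier at some level, and someone planning a reaction reads that one number. For this one saddle point, what does going to each of the other levels do to the barrier? How high is the barrier at each level? And what is the reaction energy at each?

Energies are given in electronic energy at B3LYP-D3(BJ)/def2-SVP in the gas phase and a barrier is counted from the separated molecules, unless something else is named. The two single-point levels use different functionals, and I take them one at a time. Going from B3LYP-D3(BJ)/def2-SVP to M06-2X/6-31G(d)//B3LYP-D3(BJ)/def2-SVP, in electronic energy in the gas phase, raises the barrier, counted from the separated molecules, by 1.4 kcal/mol. The second single point brings another functional and another basis set. Going from B3LYP-D3(BJ)/def2-SVP to PBE0-D3(BJ)/def2-TZVP//B3LYP-D3(BJ)/def2-SVP, in electronic energy in the gas phase, raises the barrier, counted from the separated molecules, by 1.8 kcal/mol.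

Now the barriers themselves, the numbers a paper quotes. Level after level on the same structures (the saddle point and the minima on both sides, from B3LYP-D3(BJ)/def2-SVP), the barrier in electronic energy above the separated molecules in the gas phase reads 7.8 kcal/mol at B3LYP-D3(BJ)/def2-SVP, 9.2 kcal/mol at M06-2X/6-31G(d) and 9.6 kcal/mol at PBE0-D3(BJ)/def2-TZVP.

The last question concerns the whole step, from the two separate partners to the ring product. The calculation gives a -107.4 kcal/mol reaction energy at B3LYP-D3(BJ)/def2-SVP in the gas phase, in electronic energy, between the separate, relaxed molecules of the two sides. The first single point comes to a -113.7 kcal/mol reaction energy at M06-2X/6-31G(d)//B3LYP-D3(BJ)/def2-SVP in the gas phase, in electronic energy, between the separate, relaxed molecules of the two sides. The second single point comes to a -110.7 kcal/mol reaction energy at PBE0-D3(BJ)/def2-TZVP//B3LYP-D3(BJ)/def2-SVP in the gas phase, in electronic energy, between the separate, relaxed molecules of the two sides. Outside that comparison, ωB97M-V/def2-TZVP, which benchmarks usually find more accurate, gives this step a reaction energy of -108.3 kcal/mol on the same geometries.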